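In the step `C[C:6]([C:3](=[O:9])[O:2]O)=[C:7](C)C>>C[C:6](=[C:3]=[O:9])[C:7](C)(C)[O:2]O`, C6 carries a methyl group and the carbonyl carbon C3, while C7 carries two methyl groups. The bonds that change in this step: a carbon-oxygen bond forms, a carbon-oxygen bond breaks, a carbon-carbon single bond becomes a double bond and a carbon-carbon double bond becomes a single bond; the members of its class, steps that start from one molecule, drawn from two public data sets and recomputed here, share this pattern. The sorting looks at the changing bonds and at which of them share an atom, at nothing beyond in the molecule; the members hold up to 10 non-hydrogen atoms.

What is the starting molecule? It is an unsaturated peroxy acid with a tetrasubstituted double bond between C6 and C7. C3 bears the carbonyl oxygen O9 and the peroxy oxygen O2, and O2 is bonded to a second oxygen that ends in a hydrogen. C3 and C6 lie between O2 and C7 in the chain.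

Which bonds change between these atoms? C3-O2 breaks and C7-O2 forms. C6-C7 drops to a single bond and C3-C6 rises to a double bond.

What is new in the product? C7 is now a saturated carbon that bears a hydroperoxide group beside its two methyl groups. C3 now stands in a ketene, doubly bonded to C6 and to O9.

What shape do the reacting atoms take between the two structures? At the saddle point in the calculation, four of the five labelled atoms form a ring, and the other labelled atom lies outside it.

Geometries from B3LYP-D3(BJ)/def2-SVP; on them electronic energies in the gas phase, barriers from the minimum at the reactant end of the path.

This step's barrier reads 53.3 kcal/mol at B3LYP/def2-SVP and 52.9 kcal/mol at B3LYP-D3(BJ)/def2-SVP, a move by -0.4 kcal/mol. In its class, 302 steps computed alike, the same change comes to -0.4 kcal/mol in the median and to between -1.1 kcal/mol and +0.2 kcal/mol in eight of ten: this step lies inside that span. In the median the class hardly moves, by -0.4 kcal/mol: what matters is the allowance; the barrier at B3LYP-D3(BJ)/def2-SVP of a next step computed alike is estimated by its barrier at B3LYP/def2-SVP with the class's median added, give or take 0.7 kcal/mol: of the steps counted, eight of ten or more bear that out. If nothing is added, this step's barrier at B3LYP/def2-SVP is 0.4 kcal/mol off the one at B3LYP-D3(BJ)/def2-SVP; adding the median gives 52.9 kcal/mol and leaves 0.0 kcal/mol: within the allowance. This step is itself among the 302 steps counted.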